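`C[N:6]([CH2:1][CH:4]=[CH2:8])[C:9](c1ccccc1Cl)=[CH2:3]`

A: Start with what is drawn. N6 carries a methyl group and two carbons. One is C1, the methylene end of an allyl group, whose C4 is double-bonded to the terminal C8. The other is C9, which bears an ortho-chlorophenyl ring and a double bond to the methylene C3.

B: And where does that lead?

A: The whole step is `C[N:6]([CH2:1][CH:4]=[CH2:8])[C:9](c1ccccc1Cl)=[CH2:3]>>C/[N:6]=[C:9](/c1ccccc1Cl)[CH2:3][CH2:8][CH:4]=[CH2:1]`. C3-C8 forms and N6-C1 breaks. C9-N6 rises to a double bond and so does C1-C4, while C3-C9 and C4-C8 each drop to a single bond.

B: What class is that?

A: The step drawn here, read from left to right, is a Claisen-type [3,3]-sigmatropic rearrangement of an allyl vinyl or allyl aryl ether, sulfide or amine. In the calculation the reacting atoms form a ring of six atoms at the transition state, a chair.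

B: From the structures alone, what would one expect?

A: The forecaster reasoned that the lone pair on N6 would push electron density toward C3. It expected C3-C8 to change before N6-C1. The forecaster thought the strong carbon-nitrogen double bond of the imine should release energy and lower the barrier.

B: And where on the path should the transition state sit?

A: The forecaster reasoned that a product more stable than the reactant should place the transition state early. It expected the path to run in one stage with one transition state.

B: Then follow the path. On what terms?

A: The level is B3LYP-D3(BJ)/def2-SVP in the gas phase and the energies are given in electronic energy, unless something else is named; a barrier is counted from the minimum at the reactant end of the path. The charges are IAO charges and the bond orders are of Wiberg's kind, in the IAO basis.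

B: Take C3-C8 and N6-C1 on the climb. Where do they stand?

A: At 25% of the stretch of the path in which the bonds change the electronic energy at B3LYP-D3(BJ)/def2-SVP in the gas phase is 26.4 kcal/mol above the minimum at the reactant end of the path, with C3-C8 at 2.37 Å (bond order 0.16), N6-C1 at 1.64 Å (0.83).

B: Where does the transition state lie?

A: The transition state lies at 51% of the stretch of the path in which the bonds change. The blind forecast that the transition state would be early does not hold: judged by how far the bond changes have come at the transition state, 49% on average (under 40% early, over 60% late), the transition state is central; the per cent of the stretch says where it lies on the way, which is another measure.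

B: Do the two bonds change together or one after the other?

A: N6-C1 and C3-C8 are about equally far along at the transition state. The blind forecast that C3-C8 would change before N6-C1 along the path stays open: the calculation does not settle it.

B: And the number of stages on the path?

A: The forecast that the path would run in one stage holds: the path has a single stage.

B: How high is the barrier?

A: The calculation gives a 41.2 kcal/mol barrier in electronic energy above the minimum at the reactant end of the path at ωB97M-V/def2-TZVP//B3LYP-D3(BJ)/def2-SVP in the gas phase, and beside it stands a 37.4 kcal/mol barrier in electronic energy above the minimum at the reactant end of the path at B3LYP-D3(BJ)/def2-SVP in the gas phase. The blind forecast of 25.0 kcal/mol for the barrier in electronic energy above the minimum at the reactant end of the path at B3LYP-D3(BJ)/def2-SVP in the gas phase lies 12.4 kcal/mol under the calculated value.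

B: Now N6-C1 and C3-C8 past the top. Where are they there?

A: At 73% of the stretch of the path in which the bonds change the electronic energy at B3LYP-D3(BJ)/def2-SVP in the gas phase is 29.9 kcal/mol above the minimum at the reactant end of the path, with C3-C8 at 1.89 Å (bond order 0.75), N6-C1 at 2.18 Å (0.20). The point at 73% of that stretch is not the path's end: its energy stands 34.9 kcal/mol above the minimum at the product end of the path. The calculation finds a reaction energy in electronic energy between the minima at the two ends of the path at B3LYP-D3(BJ)/def2-SVP in the gas phase that comes to -5.0 kcal/mol.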